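The methyl member: `C[C:1]([CH:8]=[CH2:9])=[CH2:5].c1csc([CH:3]=[O:7])c1>>C[C:1]1=[CH:8][CH2:9][O:7][C@H:3](c2cccs2)[CH2:5]1`

The cyano member: `N#C[C:1]([CH:8]=[CH2:9])=[CH2:5].c1csc([CH:3]=[O:7])c1>>N#C[C:1]1=[CH:8][CH2:9][O:7][C@H:3](c2cccs2)[CH2:5]1`

The pair shown is made of two reactions of a single class: each time, from left to right as drawn, a hetero-Diels-Alder reaction of a diene with a heterodienophile.

The aldehyde is the same in the methyl member and the cyano member: a thiophene ring carrying the carbonyl carbon C3, which is double-bonded to O7. On the left-hand side of each arrow, this aldehyde stands beside a chain of four carbons, C5, C1, C8 and C9, with double bonds between C5 and C1 and between C8 and C9. On the right-hand side stands a single molecule with a six-membered ring of C1, C8, C9, O7, C3 and C5, and the thiophene ring is a substituent on C3. Two new bonds close that ring: C5-C3 forms and C9-O7 forms. C3-O7 drops to a single bond, C1-C5 drops to a single bond, and C8-C9 drops to a single bond. C1-C8 rises to a double bond. The one group that changes sits on C1: a methyl group in the methyl member, a cyano group in the cyano member. On the left-hand side, C1 is an inner carbon of the chain; on the right-hand side, it is a ring carbon at one end of the new double bond. The group therefore sits directly on an atom whose bonds change.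

Reaction energies are ranked with their signs, the more negative being the lower, and not ranked at 1.0 kcal/mol or less apart; in the solvent model no structure is relaxed again: reactants and products stand as optimised in the gas phase; for both members the reaction energy is taken between the separate, relaxed molecules of the two sides, right-hand side less left-hand side; the four reaction energies are electronic energies, computed at B3LYP-D3(BJ)/def2-SVP.

Taken in the gas phase, the reaction energy is -22.0 kcal/mol in the methyl member's case and -22.6 kcal/mol in the cyano member's; with a difference of 0.6 kcal/mol no lower member is named.

The methyl member's reaction energy in a conductor-like polarizable continuum model of toluene amounts to -20.5 kcal/mol, the cyano member's to -21.8 kcal/mol; the cyano member's reaction energy is the lower of the two, by 1.3 kcal/mol.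

Run the cyano member's reaction forwards and the methyl member's backwards, on paper: the energy of that exchange is the cyano member's reaction energy less the methyl member's.

As the medium changes, the methyl member's reaction energy shifts by +1.5 kcal/mol, the cyano member's by +0.8 kcal/mol; the difference between the two changes by 0.7 kcal/mol, from -0.6 kcal/mol to -1.3 kcal/mol.

From 470 reactions of this class 479 pairs were formed and counted: by size, reaction energies shift by 1.1 kcal/mol in the median and differences change by 0.3 kcal/mol; eight in ten differences change by no more than 0.7 kcal/mol; a lower member can be named in the gas phase in 337 pairs: in the conductor-like model of toluene the same member is lower in 324, the other in none, and the call is too close in 13; the pairs counted for the class include this pair.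

In the case of one more pair from this class, estimate the difference in the conductor-like model of toluene by the one in the gas phase; eight times out of ten the two lie within 0.7 kcal/mol; in 324 of the 337 ranked pairs the lower member stays the same; single reaction energies are shifted at least twice as much, 1.1 kcal/mol against 0.3 kcal/mol in the median; the counts compare one setting with the other and give no verdict on the continuum model.

Held against that rule, this pair's difference changes by 0.7 kcal/mol, within the rule's 0.7 kcal/mol; the call is too close in the gas phase; in the conductor-like model of toluene the lower reaction energy belongs to the cyano member.

How often such an estimate holds was counted on some computed cases of the class; for further cases it may hold less often.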